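Notes to self on this silicon step: `Cl[Si:1]Cl.Cc1ccc([SiH:8](C)C)cc1>>Cc1ccc([Si:8](C)(C)[SiH:1](Cl)Cl)cc1`.

Bonds to make: Si1-Si8 and Si1-H8. Bond to break: Si8-H8. So two bonds form and one breaks, all among the same three atoms.

Left side, read carefully. In `Cl[Si:1]Cl` the atom Si1 carries two chlorines and nothing else, so it has two bonds as drawn. In `Cc1ccc([SiH:8](C)C)cc1` the atom Si8 carries two methyl groups, an aryl ring and H8, which makes four bonds. The ring also bears a methyl group para to Si8, and that group stays untouched, as do the two chlorines on Si1.

Right side. In `Cc1ccc([Si:8](C)(C)[SiH:1](Cl)Cl)cc1` the atom Si1 holds four bonds: two chlorines, the former H8 and Si8. Si8 holds four as well: the two methyl groups, the ring and Si1. H8 has therefore changed partner from Si8 to Si1, and the two silicon atoms are now joined. The other hydrogens, on the methyl groups and the ring, stay where they are. Both partners are neutral as drawn, and so is the product, so two species go in and one comes out.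

As drawn, from left to right, this step is an insertion of a silylene into the Si-H bond of a hydrosilane.

Conventions for everything below. Unless the sentence names something else, read every energy as electronic energy at B3LYP-D3(BJ)/def2-SVP in the gas phase and every barrier as measured from the complex of the two partners. Also, by bond order is meant the Wiberg bond order in the IAO basis, by charge the IAO charge.

Now the path, from the reactant end. Keep an eye on all three pairs of atoms: Si1 with Si8, Si1 with the former H8, Si8 with H8.

3% into the stretch of the path in which the bonds change, the electronic energy at B3LYP-D3(BJ)/def2-SVP in the gas phase stands at 11.7 kcal/mol above the complex of the two partners; Si1-Si8 is 2.83 Å long (bond order 0.17), Si1-H8 is 1.77 Å long (0.33), Si8-H8 is 1.53 Å long (0.59).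

Where does the transition state lie? The transition state lies at 52% of the stretch of the path in which the bonds change.

How high does it stand? The climb comes out as a 23.9 kcal/mol barrier in electronic energy above the complex of the two partners at B3LYP-D3(BJ)/def2-SVP in the gas phase. Beside that goes an 18.9 kcal/mol barrier in electronic energy above the complex of the two partners at ωB97M-V/def2-TZVP//B3LYP-D3(BJ)/def2-SVP in the gas phase.

And does this transition state count as early, central or late? Early or late is judged here by the bond orders: on average the three forming and breaking bonds have come 55% of their way at the transition state (early under 40%, late over 60%), which makes it central; the place on the way, in per cent of the stretch, is a second measure.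

Along the path the bonds change in one stage.

Then the bond to watch is Si8-H8, the one that breaks, beside the new bonds Si1-H8 and Si1-Si8.

97% into the stretch of the path in which the bonds change, the electronic energy at B3LYP-D3(BJ)/def2-SVP in the gas phase stands at 7.8 kcal/mol above the complex of the two partners; Si1-Si8 is 2.35 Å long (bond order 0.84), Si1-H8 is 1.52 Å long (0.86), Si8-H8 is 2.41 Å long (0.03).

From the point at 97% of that stretch the energy has 32.9 kcal/mol yet to fall to the minimum at the product end of the path.

The calculation gives a reaction energy that comes to -25.1 kcal/mol in electronic energy between the minima at the two ends of the path at B3LYP-D3(BJ)/def2-SVP in the gas phase.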